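Notes to self on the step `C[N:9]([OH:4])[CH3:1].N=[C:2]=[O:5]>>C[N:9]=[CH2:1].N=[C:2]([OH:5])[OH:4]`. Start with what the drawing shows. In `C[N:9]([OH:4])[CH3:1]` the nitrogen N9 carries two methyl groups and a hydroxyl group. One of those methyls is C1, and H1 is one of its hydrogens. The hydroxyl oxygen is O4, bonded directly to N9. The partner `N=[C:2]=[O:5]` is a cumulated chain: the carbon C2 sits between an imino nitrogen and the oxygen O5, double-bonded to each.

Now the products. `C[N:9]=[CH2:1]` has kept one methyl group on N9, and C1 is now a methylene end. `N=[C:2]([OH:5])[OH:4]` has C2 bearing two hydroxyl groups next to the imino nitrogen. Reading across the arrow gives the list of changes. O4-C2 forms. H1-O5 forms. C1-H1 breaks. N9-O4 breaks. C2-O5 drops to a single bond, and C1-N9 rises to a double bond. So the hydroxyl group moves as a whole from nitrogen to carbon, and a methyl hydrogen goes over to the other oxygen. The reacting atoms C1, H1, O5, C2, O4 and N9 close a ring of six atoms at the transition state.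

Questions to carry along the path. Do the heavy-atom bond to C2 and the hydrogen transfer change at once or in sequence? Where on the path does the transition state lie? How high is the barrier?

Conventions, said once: the level is B3LYP-D3(BJ)/def2-SVP in the gas phase and the energies are given in electronic energy, unless something else is named; a barrier is counted from the complex of the two partners; and by bond order is meant the Wiberg bond order in the IAO basis.

Reactant end of the path. The things to look at here are the distance from O4 to C2, the distance from H1 to O5, and the two bonds of the hydroxylamine that have to go. 2% into the stretch of the path in which the bonds change, the electronic energy at B3LYP-D3(BJ)/def2-SVP in the gas phase stands at 23.2 kcal/mol above the complex of the two partners; O4-C2 is 2.07 Å long (bond order 0.14), H1-O5 is 1.92 Å long (0.03), C1-H1 is 1.09 Å long (0.92), N9-O4 is 1.47 Å long (0.93).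

Next, move to the middle of the path and check the same four bonds again, the oxygen-carbon contact and the methyl hydrogen in particular. 50% into that stretch the energy stands at 53.5 kcal/mol; O4-C2 is 1.67 Å long (bond order 0.51), H1-O5 is 1.66 Å long (0.10), C1-H1 is 1.12 Å long (0.79), N9-O4 is 1.84 Å long (0.64).

As for the sequence, along the path O4-C2 changes before H1-O5. The same question for the bond that gives up the hydrogen: along the path O4-C2 changes before C1-H1. On the overall shape, along the path the bonds change in one stage.

Where is the top? In the calculation the transition state lies at 62% of the stretch of the path in which the bonds change, and judged by how far the bond changes have come, the transition state is central.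

Finally the height. The path's own top corresponds to a barrier in electronic energy above the complex of the two partners at B3LYP-D3(BJ)/def2-SVP in the gas phase that comes to 56.5 kcal/mol. The single-point refinement on the same geometries yields a barrier in electronic energy above the complex of the two partners at ωB97M-V/def2-TZVP//B3LYP-D3(BJ)/def2-SVP in the gas phase that comes to 62.0 kcal/mol.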